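`CC(=O)/[CH:2]=[N+:7](/C)[O-:3].C[C:1]([N+](=O)[O-])=[CH2:6]>>CC(=O)[C@H:2]1[N:7](C)[O:3][C@@:1](C)([N+](=O)[O-])[CH2:6]1`

`C/[CH:2]=[N+:7](/C)[O-:3].C[C:1]([N+](=O)[O-])=[CH2:6]>>C[C@@H:2]1[N:7](C)[O:3][C@:1](C)([N+](=O)[O-])[CH2:6]1`

Taken from left to right as drawn, the one reaction is a 1,3-dipolar cycloaddition of a nitrone to an alkene and so is the other.

One change separates the two structures: the group on C2 is an acetyl group in the acetyl member and a methyl group in the methyl member. Left-hand side, both members: two separate molecules. One is the nitrone, with C2 double-bonded to N7, a methyl group and O3 on N7, a positive formal charge on N7 and a negative one on O3; C2 also carries a hydrogen and the varied group. The other, in both members, is the alkene: C1 double-bonded to the methylene end C6, with a methyl group and a nitro group on C1. Right-hand side, both members: one molecule, a five-membered ring running C2, N7, O3, C1, C6 and back to C2. New bonds: C2-C6 forms and O3-C1 forms. C2-N7 drops to a single bond, C6-C1 drops to a single bond, and the formal charges on N7 and O3 are gone. The varied group sits directly on C2, one of the atoms whose bonds change, on both sides: the acetyl group through its carbonyl carbon, the methyl group through its one carbon.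

A reaction energy is, for both members, the difference between the separate, relaxed molecules of the two sides, left-hand side subtracted from right-hand side; a difference of 1.0 kcal/mol or less is too close to call; above that, the lower reaction energy is the more negative or less positive one; the four reaction energies are electronic energies, computed at B3LYP-D3(BJ)/def2-SVP; the same structures, those optimised in the gas phase, are used in both media. The reaction energies in the gas phase are -31.5 kcal/mol (the acetyl member) and -34.0 kcal/mol (the methyl member); the two differ by 2.5 kcal/mol, with the methyl member the lower. The acetyl member has a reaction energy of -29.5 kcal/mol in a conductor-like polarizable continuum model of toluene, the methyl member one of -31.7 kcal/mol, so that the methyl member lies 2.2 kcal/mol lower. The difference, the methyl member's reaction energy less the acetyl member's, is what a formal exchange would cost or give: the methyl member's reaction forwards together with the acetyl member's backwards. As the medium changes, the acetyl member's reaction energy shifts by +2.0 kcal/mol, the methyl member's by +2.3 kcal/mol; the difference between the two changes by 0.3 kcal/mol, from -2.5 kcal/mol to -2.2 kcal/mol. For this class the count runs over 286 pairs, which draw on 353 reactions: by size, reaction energies shift by 2.1 kcal/mol in the median and differences change by 0.4 kcal/mol; eight in ten differences change by no more than 0.7 kcal/mol; 195 pairs can be ranked in the gas phase, and in the conductor-like model of toluene the ranking is unchanged in 176, reversed in none and lost, as too close, in 19; that count includes this pair. For one more pair from the class, take the difference as it stands in the gas phase and use that value in the conductor-like model of toluene: eight pairs out of ten stay within 0.7 kcal/mol; in 176 of the 195 ranked pairs the lower member stays the same; one reaction energy alone shifts by 2.1 kcal/mol in the median, at least double the 0.4 kcal/mol of a difference; whether the continuum model is right in itself, these counts do not say. The rule, applied to this pair, misses by 0.3 kcal/mol, within the 0.7 kcal/mol allowed; the methyl member stays the lower member, in the gas phase and in the conductor-like model of toluene.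

How often such an estimate holds was counted on some computed cases of the class; for further cases it may hold less often.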